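`c1coc([C:9](=[O:2])[CH2:5][SiH3:3])n1`

C9 is a carbonyl carbon: it holds O2 by a double bond, with an oxazole ring on one side and the methylene C5 on the other. C5 in turn bears the silyl group, with Si3 carrying three hydrogens. The oxazole ring has five atoms, and the carbon that bears the side chain sits between its oxygen and its nitrogen. The step as drawn is `c1coc([C:9](=[O:2])[CH2:5][SiH3:3])n1>>c1coc([C:9]([O:2][SiH3:3])=[CH2:5])n1`. As drawn, from left to right, this step is a 1,3-shift of a silyl group from carbon to oxygen. Reading the two sides, Si3-C5 breaks, Si3-O2 forms, C5-C9 rises to a double bond and C9-O2 drops to a single bond.

The forecaster pictured silicon bridging C5 and O2 at the saddle point. The forecaster judged that such a bridge would be within reach, yet it expected the partial loss of the carbonyl pi bond to demand a price. It thought that a silyl group with only hydrogens on it would make the bridge easier to reach. For the overall balance, the forecaster expected the new silicon-oxygen bond to be stronger than the lost silicon-carbon bond. It reasoned that this gain would outweigh the swap of the carbonyl pi bond for a weaker carbon-carbon pi bond. The forecaster thought the oxazole ring would add only a small net bonus. It expected the product to lie below the reactant.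

Now for the numbers. As for conventions, here the level is ωB97M-V/def2-TZVP//B3LYP-D3(BJ)/def2-SVP in the gas phase, energies are told in electronic energy and a barrier is measured from the reactant at its lowest located minimum, save where something else is named. The climb to the saddle point comes out as a barrier of 30.6 kcal/mol in electronic energy above the reactant at its lowest located minimum at ωB97M-V/def2-TZVP//B3LYP-D3(BJ)/def2-SVP in the gas phase. On that climb, the blind forecast of 33.0 kcal/mol for the barrier in electronic energy above the reactant at its lowest located minimum at ωB97M-V/def2-TZVP//B3LYP-D3(BJ)/def2-SVP in the gas phase was 2.4 kcal/mol too high.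

Next, the other kinds of energy at the same saddle point, one at a time. With zero-point energy, the step has a barrier of 29.9 kcal/mol in electronic energy with zero-point energy above the reactant at its lowest located minimum at ωB97M-V/def2-TZVP//B3LYP-D3(BJ)/def2-SVP in the gas phase. Enthalpy gives a barrier of 29.3 kcal/mol in enthalpy above the reactant at its lowest located minimum at ωB97M-V/def2-TZVP//B3LYP-D3(BJ)/def2-SVP in the gas phase. The harmonic treatment of free energy gives a barrier of 31.1 kcal/mol in free energy (harmonic, 1 atm) above the reactant at its lowest located minimum at ωB97M-V/def2-TZVP//B3LYP-D3(BJ)/def2-SVP in the gas phase. The treatment of low modes after Grimme gives each vibration an entropy between that of a harmonic oscillator and that of a free rotor, closer to the rotor the softer the vibration, while zero-point energy and enthalpy stay harmonic. That treatment gives a barrier of 30.6 kcal/mol in free energy (low modes after Grimme, 1 atm) above the reactant at its lowest located minimum at ωB97M-V/def2-TZVP//B3LYP-D3(BJ)/def2-SVP in the gas phase.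

The level of theory is next. Keeping the structures of the saddle point and of the minima on both sides as B3LYP-D3(BJ)/def2-SVP gave them, the barrier in electronic energy above the reactant at its lowest located minimum in the gas phase is 33.6 kcal/mol at B3LYP-D3(BJ)/def2-SVP, 32.8 kcal/mol at B3LYP-D3(BJ)/6-31G(d), 34.8 kcal/mol at M06-2X/6-311+G(d,p), 32.8 kcal/mol at M06-2X/6-31G(d) and 30.6 kcal/mol at ωB97M-V/def2-TZVP. Against the geometry's own level, with B3LYP-D3(BJ)/def2-SVP as the reference, M06-2X/6-311+G(d,p)//B3LYP-D3(BJ)/def2-SVP gives a barrier, counted from the reactant at its lowest located minimum, that is 1.2 kcal/mol higher, in electronic energy in the gas phase.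

Continuum solvent comes at the end of the list. For toluene, the barrier, counted from the reactant at its lowest located minimum, moves by 0.6 kcal/mol on the way from the gas phase into the SMD (solvation model based on density) continuum model of toluene, at B3LYP-D3(BJ)/def2-SVP, in electronic energy: the two values count as about the same.

That leaves where the step leads. The path has a -8.5 kcal/mol reaction energy in electronic energy between the minima at the two ends of the path at ωB97M-V/def2-TZVP//B3LYP-D3(BJ)/def2-SVP in the gas phase. The step has a -9.3 kcal/mol reaction energy in electronic energy between the reactant and the product, each at its lowest located minimum at ωB97M-V/def2-TZVP//B3LYP-D3(BJ)/def2-SVP in the gas phase. The blind forecast of -9.0 kcal/mol for the reaction energy in electronic energy between the reactant and the product, each at its lowest located minimum at ωB97M-V/def2-TZVP//B3LYP-D3(BJ)/def2-SVP in the gas phase was 0.3 kcal/mol too high, which counts as a hit.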